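Trust nothing that is not drawn, and begin with the drawing: `[CH3:8][OH:6].C[C:3](C(F)F)=[O:7]>>[CH2:8]=[O:6].C[C@H:3](C(F)F)[OH:7]`. C8 is the carbon of the alcohol; it bears H8 and two further hydrogens and is joined to O6, which bears H6. C3 is the carbonyl carbon of the other molecule: it is double-bonded to O7 and carries a methyl group and a difluoromethyl group. The two fluorines sit on the carbon next to C3, and C3 itself carries no hydrogen, as O7 carries none. On the right, C8 and O6 are joined by a double bond, the former H8 now stands on C3 and the former H6 on O7. So two bonds form, H8-C3 and H6-O7, and two break, H8-C8 and O6-H6. C8-O6 rises to a double bond and C3-O7 drops to a single bond.

The step drawn here, read from left to right, is an uncatalysed transfer of two hydrogens from an alcohol to a carbonyl group.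

The drawing shows two ends. Everything between them has to come from the calculation. Two conventions come before any number. Unless something else is named, an energy here is an electronic energy at B3LYP-D3(BJ)/def2-SVP in the gas phase and a barrier is counted from the complex of the two partners. The bond orders are of Wiberg's kind, in the IAO basis and the charges are IAO charges.

Take H8 and H6, the two atoms that have to travel. How far from C3 and O7 do they stand at the start of the stretch? At 2% of the stretch of the path in which the bonds change, the electronic energy at B3LYP-D3(BJ)/def2-SVP in the gas phase is 13.2 kcal/mol above the complex of the two partners, with H8-C3 at 1.94 Å (bond order 0.05), H6-O7 at 1.62 Å (0.11), H8-C8 at 1.11 Å (0.90), O6-H6 at 0.97 Å (0.77).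

The next demand is the summit itself. Where does the transition state lie? The transition state lies at 43% of the stretch of the path in which the bonds change. And how high does it stand? The calculation gives a barrier of 32.5 kcal/mol at B3LYP-D3(BJ)/def2-SVP in the gas phase, in electronic energy, above the complex of the two partners. Beside that figure stands a barrier of 37.0 kcal/mol at ωB97M-V/def2-TZVP//B3LYP-D3(BJ)/def2-SVP in the gas phase, in electronic energy, above the complex of the two partners.

Does that saddle point treat all four bonds alike? At the transition state, H8-C3, H6-O7, H8-C8 and O6-H6 are about equally far along. How far have they gone there, measured in bond order? At the transition state the four forming and breaking bonds stand, on average, at 50% of their change in bond order; under 40% counts as early and over 60% as late, so it is central; the per cent of the stretch measures something else, the place on the way.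

Now the order of events, checked pair by pair. Do H6-O7 and H8-C3, the two new bonds, change together or one after the other? Along the path H6-O7 and H8-C3 change together. And H8-C8 and O6-H6, the two that break? Along the path H8-C8 and O6-H6 change together. Along the path the bonds change in one stage.

Back to H8 and H6: where do they stand at the close of the stretch? At 100% of the stretch of the path in which the bonds change, the electronic energy at B3LYP-D3(BJ)/def2-SVP in the gas phase is 14.7 kcal/mol above the complex of the two partners, with H8-C3 at 1.11 Å (bond order 0.87), H6-O7 at 0.98 Å (0.79), H8-C8 at 1.89 Å (0.06), O6-H6 at 1.77 Å (0.08). The point at 100% of that stretch is not the path's end: its energy stands 8.0 kcal/mol above the minimum at the product end of the path. The step as drawn comes with a 6.7 kcal/mol reaction energy at B3LYP-D3(BJ)/def2-SVP in the gas phase, in electronic energy, between the minima at the two ends of the path.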